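Look at the groups on and next to the labelled atoms in this drawing: `c1cncc(-c2cccc[c:5]2[N+:9]#[C-:6])c1>>c1cncc(-c2cccc[c:5]2[C:6]#[N:9])c1`. The step drawn here, read from left to right, is a rearrangement of an isocyanide to a nitrile. What do you have on the left? A benzene ring with two substituents on neighbouring carbons. One of them is the isocyano group: its nitrogen, N9, is bonded to the ring carbon C5, and a triple bond joins N9 to the terminal carbon C6. Formal charges are drawn on this group, plus on N9 and minus on C6. What stands next to C5? On one side is a ring carbon bearing hydrogen. On the other is the ring carbon that carries a pyridine ring, linked through a carbon with one further carbon between it and the pyridine nitrogen. And on the right? The molecule is a benzene ring with a cyano group beside the pyridine ring, and it has no formal charges as drawn. There C6 is the atom attached to the benzene ring and N9 is the terminal atom. Which bonds change? C5-C6 forms, joining the ring carbon to the atom that is terminal on the left. C5-N9 breaks, and N9 keeps C6 as its one partner. All energies are electronic energies in the gas phase; each reaction energy is taken between the reactant and the product, each at its lowest located minimum; one set of geometries, optimised at B3LYP-D3(BJ)/def2-SVP, serves both levels. This step's reaction energy is -19.4 kcal/mol at B3LYP-D3(BJ)/def2-SVP and -21.1 kcal/mol at B3LYP-D3(BJ)/def2-TZVP: a shift of -1.7 kcal/mol. Among the 192 steps counted for this class, shifts run from -1.7 kcal/mol to -1.3 kcal/mol in eight cases of ten, with a median of -1.6 kcal/mol; this step, one of those counted, lies at the lower end of that span. As to a further step of the class, the class's rule gives its reaction energy at B3LYP-D3(BJ)/def2-TZVP as the one at B3LYP-D3(BJ)/def2-SVP less 1.6 kcal/mol, with a margin of 0.3 kcal/mol, as far as that span reaches from the median; such a margin covers the move from one level to the other and says nothing of the error left at the second. For this step the rule yields -19.4 kcal/mol less 1.6 kcal/mol, that is -21.0 kcal/mol; the value computed at B3LYP-D3(BJ)/def2-TZVP is -21.1 kcal/mol; 0.1 kcal/mol apart, inside the margin.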